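`N#C[C:6]#[N+:8][O-:1].C/[CH:2]=[CH:3]\Cl`

Two bonds have to be made: C6-C2 forms and O1-C3 forms. No bond of the drawn structures is broken outright. The partners are `N#C[C:6]#[N+:8][O-:1]`, in which C6 is triply bonded to N8 and N8 carries O1, and the alkene `C/[CH:2]=[CH:3]\Cl`, in which C2 bears the methyl group and C3 the chlorine. As drawn, C6-N8 drops to a double bond and C2-C3 drops to a single bond. The product `C[C@@H]1C(C#N)=NO[C@@H]1Cl` is a five-membered ring in which methyl and chlorine stand on neighbouring carbons. At the saddle point the reacting atoms form a ring of five atoms.

What has to be known before any height is quoted? The convention of the energies. It is this: unless something else is named, an energy here is an electronic energy at B3LYP-D3(BJ)/def2-SVP in the gas phase, and a barrier is counted from the separated molecules. All structures, the saddle point and the minima on both sides, were optimised at B3LYP-D3(BJ)/def2-SVP; every other level is a single point on those geometries.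

How high is the climb at the geometry's own level? The calculation finds a barrier of 11.1 kcal/mol in electronic energy above the separated molecules at B3LYP-D3(BJ)/def2-SVP in the gas phase. And what does the ring closure give back? The answer is a -42.0 kcal/mol reaction energy in electronic energy between the separate, relaxed molecules of the two sides at B3LYP-D3(BJ)/def2-SVP in the gas phase.

A barrier is always a barrier at some level. What does a second level with the same basis set say of this saddle point? On the same geometries the result is a barrier of 11.5 kcal/mol in electronic energy above the separated molecules at PBE0-D3(BJ)/def2-SVP//B3LYP-D3(BJ)/def2-SVP in the gas phase. Set against the starting value, going from B3LYP-D3(BJ)/def2-SVP to PBE0-D3(BJ)/def2-SVP//B3LYP-D3(BJ)/def2-SVP, in electronic energy in the gas phase, moves the barrier, counted from the separated molecules, by 0.4 kcal/mol, which counts as about the same. For the products, this level has a -48.5 kcal/mol reaction energy in electronic energy between the separate, relaxed molecules of the two sides at PBE0-D3(BJ)/def2-SVP//B3LYP-D3(BJ)/def2-SVP in the gas phase.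

What of the third level, which differs in its basis set as well? Here the computed result is a barrier of 17.0 kcal/mol in electronic energy above the separated molecules at ωB97X-D/def2-TZVP//B3LYP-D3(BJ)/def2-SVP in the gas phase. The energy of reaction comes out as a -46.4 kcal/mol reaction energy in electronic energy between the separate, relaxed molecules of the two sides at ωB97X-D/def2-TZVP//B3LYP-D3(BJ)/def2-SVP in the gas phase. How does this barrier stand against that of the geometry's own level? By the computed energies, going from B3LYP-D3(BJ)/def2-SVP to ωB97X-D/def2-TZVP//B3LYP-D3(BJ)/def2-SVP, in electronic energy in the gas phase, raises the barrier, counted from the separated molecules, by 5.9 kcal/mol.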